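In `C[C-:3]=[NH2+:5].CNC[CH3:4]>>CNC[CH2:4][CH:3](C)[NH2:5]` two bonds have to be made, C3-H4 and C3-C4, and one has to be broken, C4-H4. What is called its class here: steps of two public data sets, computed anew, whose bonds form, break and change in order between the same elements and in the same pattern as this one's.

Which molecule brings C3? It is `C[C-:3]=[NH2+:5]`, a chain of three heavy atoms: a methyl group, C3 and N5. C3 carries the methyl group and no hydrogen, bears a formal negative charge and is joined to N5 by a double bond. N5 carries two hydrogens and a formal positive charge. The two charges cancel, and the molecule as a whole is neutral.

Which molecule brings C4 and H4? It is `[CH3:4]CNC`, a secondary amine whose nitrogen bears a methyl group and an ethyl group. C4 is the methyl end of that ethyl group. It carries H4 and two further hydrogens, and its one bond to carbon runs to the methylene carbon on the nitrogen.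

What happens between the two? H4 moves from C4 to C3, and C3 is bonded to C4 in the same step, so both new bonds stand at C3. C3-N5 drops to a single bond. At the saddle point C3, C4 and H4 form a ring of three atoms, and C3-N5 lies outside that ring.

Which atoms keep their bonds? The methyl group on C3, the methyl group on the amine nitrogen, the methylene carbon next to C4 and the amine nitrogen itself are all untouched.

What is new in the product, `CNC[CH2:4][CH:3](C)[NH2:5]`? C3 now bears the former H4, C4, the methyl group and an amino group, and N5 is a neutral nitrogen. C4 has become a methylene carbon, and the formal charges are gone.

Electronic energies in the gas phase, barriers from the separated molecules; both levels on geometries from B3LYP-D3(BJ)/def2-SVP. At M06-2X/def2-TZVP this step's barrier is 29.7 kcal/mol, at ωB97M-V/def2-TZVP 31.3 kcal/mol: a move by +1.6 kcal/mol. Over 48 steps of the class, computed alike, that change has a median of +1.0 kcal/mol; its middle eight tenths run from +0.1 kcal/mol to +1.9 kcal/mol: this step lies inside that span. What to allow for on a next step of this class computed alike: 0.9 kcal/mol around the barrier at M06-2X/def2-TZVP with the class's median added, as in eight of ten or more of these steps. For this step too the sum came within the allowance: 30.7 kcal/mol, 0.6 kcal/mol from its barrier at ωB97M-V/def2-TZVP; with nothing added the two barriers lie 1.6 kcal/mol apart; this step is one of the 48 steps counted.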